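`C[c:1]1[n:7][n:4][cH:3][n:9][n:5]1.CC(=O)[C:8](C)=[CH2:6]`

C1 carries a methyl group and C3 a hydrogen; C8 carries a methyl group and an acetyl group, and C6 two hydrogens: `C[c:1]1[n:7][n:4][cH:3][n:9][n:5]1.CC(=O)[C:8](C)=[CH2:6]>>CC(=O)[C@:8]1(C)[C@@:1]2(C)[N:7]=[N:4][C@H:3]([N:9]=[N:5]2)[CH2:6]1`.

The step drawn here, read from left to right, is a Diels-Alder reaction of an azine with an alkene.

What does each side hold? On the left, the azine is a six-membered ring of four nitrogen atoms and two carbon atoms, and the alkene is a ketone whose carbonyl carbon is joined to the substituted end of a carbon-carbon double bond. On the right stands a single bicyclic molecule.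

Which bonds are new? C1-C8 and C3-C6 form as two new bonds. One joins the ring carbon bearing the methyl group to the alkene carbon bearing the acetyl group; the other joins the ring carbon bearing the hydrogen to the methylene end.

Which bonds are gone? No pair of atoms comes apart in the drawing; the changes are changes of order. C8-C6 drops to a single bond. C1-N5, C1-N7, N9-C3 and N4-C3 each drop to a single bond. N5-N9 and N7-N4 each rise to a double bond.

What sits at the reacting atoms on the product side? C1 and C3 are the bridgeheads, linked by three bridges: N7 and N4, N5 and N9, C8 and C6. C8 has no hydrogen, and its four bonds go to C1, C6, the methyl group and the acetyl group. C6 is a methylene group between C3 and C8.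

One set of geometries, optimised at B3LYP-D3(BJ)/def2-SVP, serves both levels; electronic energies in the gas phase are used throughout; a reaction energy is the difference between the separate, relaxed molecules of the two sides.

From B3LYP-D3(BJ)/def2-SVP to ωB97M-V/def2-TZVP this step's reaction energy goes from -16.5 kcal/mol to -20.0 kcal/mol; that is a shift of -3.5 kcal/mol.

Over 586 counted steps of this class, the same change of level shifts the reaction energy by -3.8 kcal/mol in the median, by -5.1 kcal/mol to -2.7 kcal/mol in eight of ten; this step is among those counted and lies inside that span.

For a further step in this class, take 3.8 kcal/mol off its reaction energy at B3LYP-D3(BJ)/def2-SVP to estimate the one at ωB97M-V/def2-TZVP, allowing 1.3 kcal/mol (how far that span reaches from its median); what the margin covers is the shift's spread among the counted steps, not the error of either level.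

Worked on this step, -16.5 kcal/mol less 3.8 kcal/mol makes -20.3 kcal/mol; at ωB97M-V/def2-TZVP the calculation gives -20.0 kcal/mol, 0.3 kcal/mol away, inside the margin.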